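Which bonds have to be made and broken in `C1CC1[N+:2](=[CH2:4])[O-:9].FC(F)(F)[N:5]=[CH2:8]>>FC(F)(F)[N:5]1[CH2:4][N:2](C2CC2)[O:9][CH2:8]1`, and what barrier belongs to this step and to a next step of its class?

As drawn, from left to right, this step is a 1,3-dipolar cycloaddition of a nitrone to an imine.

Two bonds have to be made: C4-N5 and O9-C8. No bond breaks outright: C4-N2 drops to a single bond, and N5-C8 drops to a single bond. N2-O9 is drawn as a single bond in both the nitrone and the product.

The nitrone `C1CC1[N+:2](=[CH2:4])[O-:9]` supplies three reacting atoms: C4, N2 and O9. C4 is a methylene end with two hydrogens, double-bonded to N2. N2 carries the formal positive charge and, as its third substituent, a cyclopropyl group, a three-membered carbon ring that stands outside the list of changing bonds. O9 carries the formal negative charge and has N2 as its one neighbour.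

The imine `FC(F)(F)[N:5]=[CH2:8]` supplies two reacting atoms: N5 and C8. N5 bears the trifluoromethyl group, joined through that group's carbon, and has a double bond to C8. C8 is a methylene end with two hydrogens. This molecule carries no formal charge.

In the product `FC(F)(F)[N:5]1[CH2:4][N:2](C2CC2)[O:9][CH2:8]1`, a five-membered ring is new, running through N5, C4, N2, O9 and C8, and the formal charges are gone. N5 now bears the trifluoromethyl group, C4 and C8. N2 bears the cyclopropyl group, C4 and O9. C4 stands between two nitrogens, and C8 stands between N5 and O9.

Barriers from the separated molecules, in electronic energy, in the gas phase, on geometries optimised at B3LYP-D3(BJ)/def2-SVP. The transition state computed for this step is the exo one; the endo one lies lower in energy.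

From B3LYP-D3(BJ)/def2-SVP to B3LYP-D3(BJ)/def2-TZVP this step's barrier goes from 2.8 kcal/mol to 7.2 kcal/mol: by +4.4 kcal/mol.

The class's own record, 47 steps computed alike: a median move of +5.0 kcal/mol, eight of ten from +4.0 kcal/mol to +6.0 kcal/mol: this step lies inside that span.

In eight of ten or more of these steps the class's median, added to the barrier at B3LYP-D3(BJ)/def2-SVP, gave the barrier at B3LYP-D3(BJ)/def2-TZVP to within 1.0 kcal/mol: on a next step of the class computed alike allow for that much.

For this step too the sum came within the allowance: 7.8 kcal/mol, 0.6 kcal/mol from its barrier at B3LYP-D3(BJ)/def2-TZVP; without the median added the miss is 4.4 kcal/mol; this step is one of the 47 steps counted.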